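The exam question: trace the step `Fc1cccc([N:7]=[N+:2]=[N-:3])c1.C/[CH:4]=[CH:6]\CC#N>>C[C@@H:4]1[N:3]=[N:2][N:7](c2cccc(F)c2)[C@@H:6]1CC#N` along its path from the reactant end to the product end, and state how high its barrier is.

The reacting atoms form a ring of five atoms: N7, N2 and N3 from the azide, C4 and C6 from the alkene. Around that ring the order is N7, N2, N3, C4, C6, and back to N7. On the azide side, N7 carries the fluorophenyl ring, with its fluorine meta to N7, N2 is the central nitrogen with the formal positive charge, and N3 is the terminal nitrogen with the formal negative charge. C4 and C6 are the two carbon atoms of the double bond of the alkene. C4 bears the methyl group, and C6 bears the methylene group that leads on to the cyano group. Two bonds form, N7-C6 and N3-C4, and these close the ring. C6-C4 drops to a single bond, and N7-N2 drops to a single bond as well. N3 and N2 are joined by a double bond on both sides of the drawing. The step takes two molecules to one, and no atom is lost. The product is a ring of three nitrogen atoms and two carbon atoms, with the fluorophenyl ring on N7, the methyl group on C4 and the cyano-bearing methylene group on C6.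

The step drawn here, read from left to right, is a 1,3-dipolar cycloaddition of an azide to an alkene.

Unless something else is named, barriers are counted from the complex of the two partners and given in electronic energy, in the gas phase, at B3LYP-D3(BJ)/def2-SVP. Bond orders are Wiberg bond orders in the IAO basis.

Where does the transition state lie? The transition state lies at 44% of the stretch of the path in which the bonds change. Is it early or late? Early or late is judged here by the bond orders: on average the two forming bonds have come 36% of their way at the transition state (early under 40%, late over 60%), which makes it early; the place on the way, in per cent of the stretch, is a second measure. How long are N7-C6 and N3-C4 at the transition state, and what bond orders do they carry? At 44% of the stretch of the path in which the bonds change, the electronic energy at B3LYP-D3(BJ)/def2-SVP in the gas phase is 19.2 kcal/mol above the complex of the two partners, with N7-C6 at 2.18 Å (bond order 0.31), N3-C4 at 2.08 Å (0.39).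

How high is the climb to it? The calculation gives a 19.2 kcal/mol barrier above the complex of the two partners, in electronic energy at B3LYP-D3(BJ)/def2-SVP in the gas phase. Beside it stands a 24.4 kcal/mol barrier above the complex of the two partners, in electronic energy at ωB97M-V/def2-TZVP//B3LYP-D3(BJ)/def2-SVP in the gas phase. The path runs in one stage.

What lengths and bond orders do N7-C6 and N3-C4 reach on the product side of the saddle point? At 99% of the stretch of the path in which the bonds change, the electronic energy at B3LYP-D3(BJ)/def2-SVP in the gas phase is 11.5 kcal/mol below the complex of the two partners, with N7-C6 at 1.61 Å (bond order 0.89), N3-C4 at 1.52 Å (0.96). At 99% of that stretch the path is not yet at its end: the energy there lies 10.0 kcal/mol above the minimum at the product end of the path. The step has a reaction energy that comes to -21.5 kcal/mol between the minima at the two ends of the path, in electronic energy at B3LYP-D3(BJ)/def2-SVP in the gas phase.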